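Student: What barrier does this step have, and what do I allow for on a next step of its kind?

Tutor: Let us begin with the drawing, `COC(=O)Oc1ccc[n:2]c1.C[C:6](=[O:9])[O:3][OH:4]>>COC(=O)Oc1ccc[n+:2]([O-:4])c1.C[C:6]([OH:9])=[O:3]`. Nitrogen N2 stands in a six-membered ring and carries no substituent. Each of its two ring neighbours is a carbon bearing hydrogen. The methyl carbonate group is attached through an oxygen atom to a ring carbon two ring bonds away from N2. The other molecule, peracetic acid `C[C:6](=[O:9])[O:3][OH:4]`, has a carbon C6 that bears a methyl group, a double bond to O9 and a single bond to O3; O3 is joined to O4, and O4 carries H4.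

The step drawn here, read from left to right, is an oxidation of a pyridine at nitrogen to its N-oxide by a peracid.

Now follow the atoms of the peracid. O4-O3 breaks and N2-O4 forms, which passes O4 from the peracid to the ring nitrogen. O4-H4 breaks as well, and H4-O9 forms, which carries H4 across to the carbonyl oxygen of the same molecule. C6-O9 drops to a single bond, and O3-C6 rises to a double bond. In `COC(=O)Oc1ccc[n+:2]([O-:4])c1`, N2 now bears a positive formal charge and O4 a negative one. The second product, acetic acid `C[C:6](=[O:3])[OH:9]`, has O3 as its carbonyl oxygen and the former H4 on O9.

The geometries come from B3LYP-D3(BJ)/def2-SVP; the barriers, electronic energies in the gas phase, count from the separated molecules. This step's barrier reads 13.5 kcal/mol at B3LYP-D3(BJ)/def2-SVP and 23.9 kcal/mol at ωB97M-V/def2-TZVP, a move by +10.4 kcal/mol. Over 58 steps of the class, computed alike, that change has a median of +10.6 kcal/mol; its middle eight tenths run from +10.1 kcal/mol to +12.0 kcal/mol: this step lies inside that span. On a next step computed alike the B3LYP-D3(BJ)/def2-SVP barrier and the class's median together estimate the barrier that ωB97M-V/def2-TZVP would give, allowance 1.4 kcal/mol: of the steps counted, eight of ten or more bear that out. If nothing is added, this step's barrier at B3LYP-D3(BJ)/def2-SVP is 10.4 kcal/mol off the one at ωB97M-V/def2-TZVP; counting the median in, the sum is 24.1 kcal/mol, the distance 0.2 kcal/mol: within the allowance. This step belongs to the 58 steps counted.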